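`CC[C@@:3]1(c2ccc(Br)cc2)[CH2:4][C:8](=O)[O:1]1`

Start at the ring carbon C3 of the starting material: it carries an ethyl group and a phenyl ring with bromine at the para position, and it is bonded to the ring oxygen O1 and to the methylene carbon C4. C4 carries two hydrogens and links C3 to the carbonyl carbon C8. C8 bears the carbonyl oxygen and is bonded to O1, and that closes the loop. The reaction as drawn is `CC[C@@:3]1(c2ccc(Br)cc2)[CH2:4][C:8](=O)[O:1]1>>CC[C:3](c1ccc(Br)cc1)=[CH2:4].O=[C:8]=[O:1]`.

Counting round the loop gives a four-membered ring, a lactone, with the whole ester group built into the ring. C3 is a stereocentre as drawn, with four different groups on it. On the right-hand side stand two molecules. One is an alkene with a terminal methylene group at C4, and the ethyl group and the bromophenyl ring both on C3. The other is carbon dioxide, made up of C8, O1 and the carbonyl oxygen. Nothing else comes in: no reagent and no catalyst, just one molecule falling apart into two. The stereocentre is gone in the alkene, which has two identical hydrogens at its methylene end.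

Now the bonds. The ring comes open at C4-C8 and at C3-O1, and both of those bonds break. C4-C3 rises to a double bond, the alkene of the product. O1-C8 rises to a double bond, the second carbon-oxygen double bond of carbon dioxide. So every bond of the ring changes, while the ethyl group and the bromophenyl ring only ride along. For anyone who plans to carry this ring through a synthesis, the question is plain: how high is the barrier to falling apart?

No structure was relaxed in a solvent: each number there rests on single points at the gas-phase geometries and is set against the gas phase; energies are electronic, at B3LYP-D3(BJ)/def2-SVP, the barrier counted from the minimum at the reactant end of the path; 0.5 kcal/mol or less counts as about the same. The calculation finds a barrier of 27.9 kcal/mol in the gas phase for this step. In acetonitrile the conductor-like model lowers the barrier by 5.9 kcal/mol and SMD lowers it by 4.9 kcal/mol. In toluene the conductor-like model lowers the barrier by 3.0 kcal/mol and SMD lowers it by 2.3 kcal/mol. Acetonitrile leaves the barrier 2.9 kcal/mol below where toluene leaves it, both in the conductor-like model. By charge is meant the IAO charge. The labelled atoms as drawn are the ring carbon C3, the methylene carbon C4, the carbonyl carbon C8 and the ring oxygen O1; C4-C8 and C3-O1 break, and C4-C3 and O1-C8 each rise to a double bond. Signs aside, the labelled atoms bear 0.24 e more charge at the transition state than at the reactant end of the path. Take 100 steps computed alike whose labelled atoms bear over 0.10 e more charge, signs aside, at the transition state: acetonitrile in the conductor-like model lowers the barrier in 62 of them, leaves it about the same in 21 and raises it in 17; this step is among the 62 with the lower barrier; in SMD acetonitrile lowers this step's barrier. This step's gas-phase barrier is better taken from ωB97M-V/def2-TZVP, which on the same geometries gives 35.4 kcal/mol.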